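`FC(F)[CH2:3][OH:8].COC[CH:6]=[O:1]>>FC(F)[CH:3]=[O:8].COC[CH2:6][OH:1]`

`FC(F)[CH2:3][OH:8].C1CC1[CH:6]=[O:1]>>FC(F)[CH:3]=[O:8].C1CC1[CH2:6][OH:1]`

Read from left to right, both reactions drawn here are of one class: each is an uncatalysed transfer of two hydrogens from an alcohol to a carbonyl group.

One group swapped, nothing else: the methoxymethyl member has a methoxymethyl group on C6, and the cyclopropyl member has a cyclopropyl group there. C6 is the aldehyde carbon, double-bonded to O1 and carrying one hydrogen. That puts the varied group directly on an atom that gains a bond. In the methoxymethyl member, a methylene links C6 to the ether oxygen, which carries a methyl. In the cyclopropyl member, one carbon of the three-membered ring is joined to C6. The alcohol partner is the same in both: C3 bears O8, H3 and a difluoromethyl group, and H8 sits on O8. Now the bonds, identical for both members. H3 goes from C3 to C6: H3-C3 breaks and H3-C6 forms. H8 goes from O8 to O1: O8-H8 breaks and H8-O1 forms. C6-O1 drops to a single bond, and C3-O8 rises to a double bond. Products: the alcohol partner becomes difluoroacetaldehyde, with C3 as its aldehyde carbon. The aldehyde partner becomes an alcohol, methoxyethanol for the methoxymethyl member and cyclopropylmethanol for the cyclopropyl member.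

The zero of both barriers is the separated molecules; the kind of energy and the medium stay the same throughout: electronic energy, in the gas phase; a gap is called only where it is larger than 1.0 kcal/mol; each structure is the one optimised at B3LYP-D3(BJ)/def2-SVP, whatever the level of its energy.

At B3LYP-D3(BJ)/def2-SVP one finds a barrier of 22.0 kcal/mol for the methoxymethyl member and of 26.7 kcal/mol for the cyclopropyl member: the methoxymethyl member has the lower barrier, by 4.7 kcal/mol.

The methoxymethyl member comes to a barrier of 31.8 kcal/mol at ωB97M-V/def2-TZVP, the cyclopropyl member to one of 35.1 kcal/mol: the two lie 3.3 kcal/mol apart, and the methoxymethyl member has the lower barrier.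

Going from B3LYP-D3(BJ)/def2-SVP to ωB97M-V/def2-TZVP, the barrier of the methoxymethyl member moves by +9.8 kcal/mol, that of the cyclopropyl member by +8.4 kcal/mol; the cyclopropyl member's barrier less the methoxymethyl member's makes a gap of +4.7 kcal/mol before the change and of +3.3 kcal/mol after, a move of 1.4 kcal/mol.

Over 250 counted pairs, made of 226 reactions of this class, the median size of a barrier's move is 9.1 kcal/mol, that of a gap's move 0.4 kcal/mol; 0.8 kcal/mol or less is the move of eight gaps in ten; 136 of the pairs have a gap that is called at B3LYP-D3(BJ)/def2-SVP: at ωB97M-V/def2-TZVP the order is kept in 101 of these, turned round in none and too close to call in 35; this pair is among those counted.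

Where a further pair of the class comes in, what the gap is at B3LYP-D3(BJ)/def2-SVP serves as the estimate at ωB97M-V/def2-TZVP, and eight of ten stay within 0.8 kcal/mol of that; a barrier by itself moves by 9.1 kcal/mol in the median, at least twice as far as a gap (0.4 kcal/mol); the 0.8 kcal/mol comes from the spread of the gaps' moves and says nothing of the error of either level.

Here the gap moves by 1.4 kcal/mol, which is beyond the allowance of 0.8 kcal/mol; the pair's order holds: the methoxymethyl member has the lower barrier at B3LYP-D3(BJ)/def2-SVP and at ωB97M-V/def2-TZVP.

How often such an estimate holds was counted on some computed cases of the class; for further cases it may hold less often.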